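With `COC(=O)[C:6]1=[CH:2][CH:3]=[CH:4][S:9][C:5]1(C)C>>COC(=O)[C:6](/[CH:2]=[CH:3]\[CH:4]=[S:9])=[C:5](C)C` on our board, the forecaster reasoned that the sulfur end would have to settle for a weak carbon-sulfur double bond. Let us hold that thought for a moment and read the drawing together. The step drawn here, read from left to right, is a six-electron ring opening of a 2H-thiopyran, in which the bond from sulfur to the saturated ring carbon breaks, to an open-chain thiocarbonyl compound with a cis middle double bond. The ring on the left holds six atoms: S9, C4, C3, C2, C6 and C5. C6 carries the ester group, and C5 carries two methyl groups. S9-C5 breaks. S9-C4 rises to a double bond, C5-C6 rises to a double bond, and C2-C3 rises to a double bond. C6-C2 drops to a single bond, and C3-C4 drops to a single bond. On the right we have an open chain that ends in the thiocarbonyl group at C4, and the two methyl groups now stand on a doubly bound C5.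

Now we go back to the forecaster's line of thought. The forecaster argued that this weak pi bond would be poor pay for the carbon-sulfur sigma bond traded against it. It expected the methyl groups on C5 to help the opening. It expected the ester group on C6 to lend the open form some conjugation. Even so, the open chain should lie above the ring. The forecaster reasoned that an uphill step would have its transition state displaced toward the product. It reasoned that the S9-C5 bond would be stretched well beyond its reactant value at that point, with thioaldehyde and alkene character already developed. The forecaster concluded that the transition state would be late. It reasoned that the barrier would exceed that of the corresponding oxygen ring, since the sulfur pi bond would offer less compensation. It guessed one figure for the breaking bond and one for the barrier.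

We put the marker down there and turn to the calculation. The saddle point on this path has a single imaginary frequency of 160i cm-1, and the path runs in two stages through a single transition state, with no minimum between them. We start with the bond that breaks. For that bond the calculation has an S9-C5 distance of 1.87 Å at the reactant end of the path and then an S9-C5 distance of 2.74 Å at the transition state. The forecast of 2.35 Å for S9-C5 was 0.39 Å too short.

One note on the quantities that come next: the charges are IAO charges and the bond orders are of Wiberg's kind, in the IAO basis. Around the ring, the transition state has a bond order of 0.21 for S9-C5 at the transition state, beside a bond order of 1.63 for S9-C4 and a bond order of 1.45 for C5-C6. Along the carbon chain, the transition state has a bond order of 1.54 for C2-C3, a bond order of 1.23 for C6-C2 and a bond order of 1.30 for C3-C4. On the breaking bond itself, S9-C5 has covered 79% of the way to its product bond order. The blind forecast that the transition state would be late holds: this is a late transition state.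

Let us also look at the two atoms that part company. The sulfur end has a charge of 0.18 e on S9 at the reactant end of the path and then a charge of -0.06 e on S9 at the transition state. At the carbon end we find a charge of 0.00 e on C5 at the reactant end of the path and then a charge of 0.16 e on C5 at the transition state.

Now the energies, and one convention comes with them: unless something else is named, an energy here is a free energy (low modes after Grimme, 1 M) at B3LYP-D3(BJ)/def2-SVP in the gas phase and a barrier is counted from the reactant at its lowest located minimum. The step as a whole carries a 15.4 kcal/mol reaction energy at B3LYP-D3(BJ)/def2-SVP in the gas phase, in free energy (low modes after Grimme, 1 M), between the reactant and the product, each at its lowest located minimum.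

Next we take the step out of the gas phase. The barrier, counted from the reactant at its lowest located minimum, moves by 0.2 kcal/mol on the way from the gas phase into a conductor-like polarizable continuum model of toluene, at B3LYP-D3(BJ)/def2-SVP, in electronic energy: the two values count as about the same. The barrier, counted from the reactant at its lowest located minimum, moves by 0.5 kcal/mol on the way from the gas phase into the SMD (solvation model based on density) continuum model of toluene, at B3LYP-D3(BJ)/def2-SVP, in electronic energy: the two values count as about the same. We try the other medium on the board too. The barrier, counted from the reactant at its lowest located minimum, moves by 0.5 kcal/mol on the way from the gas phase into a conductor-like polarizable continuum model of acetonitrile, at B3LYP-D3(BJ)/def2-SVP, in electronic energy: the two values count as about the same. The barrier, counted from the reactant at its lowest located minimum, moves by 0.7 kcal/mol on the way from the gas phase into the SMD (solvation model based on density) continuum model of acetonitrile, at B3LYP-D3(BJ)/def2-SVP, in electronic energy: the two values count as about the same.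

Then we write the climb itself down, level by level. One entry is a barrier of 26.4 kcal/mol at M06-2X/6-311+G(d,p)//B3LYP-D3(BJ)/def2-SVP in the gas phase, in free energy (low modes after Grimme, 1 M), above the reactant at its lowest located minimum. The next entry is a barrier of 26.0 kcal/mol at ωB97X-D/6-311+G(d,p)//B3LYP-D3(BJ)/def2-SVP in the gas phase, in free energy (low modes after Grimme, 1 M), above the reactant at its lowest located minimum. A third entry is a barrier of 28.2 kcal/mol at ωB97M-V/def2-TZVP//B3LYP-D3(BJ)/def2-SVP in the gas phase, in free energy (low modes after Grimme, 1 M), above the reactant at its lowest located minimum. The entry that closes our column is a barrier of 21.2 kcal/mol at B3LYP-D3(BJ)/def2-SVP in the gas phase, in free energy (low modes after Grimme, 1 M), above the reactant at its lowest located minimum. The blind forecast of 28.0 kcal/mol for the barrier in free energy (low modes after Grimme, 1 M) above the reactant at its lowest located minimum at B3LYP-D3(BJ)/def2-SVP in the gas phase was 6.8 kcal/mol too high.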